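In `C[C:5](C)([CH:8]=O)[CH2:2][O:1]N>>C[C:5](C)=[CH2:2].N[O:1][CH:8]=O`, C8-O1 forms, while C5-C8 breaks and C2-O1 breaks. The steps of one class all share one pattern of changing bonds between the same elements; in this step a carbon-oxygen bond forms, a carbon-carbon bond breaks, a carbon-oxygen bond breaks and a carbon-carbon single bond becomes a double bond; the members are steps that start from one molecule, taken from two public data sets and computed anew. For the class it counts which bonds change and which of them share an atom, nothing else in the molecule; no member has more than 10 non-hydrogen atoms. The reactant `C[C:5](C)([CH:8]=O)[CH2:2][O:1]N` is an open chain that carries an aldehyde at one end and an aminooxy group at the other. Its centre is C5, a quaternary carbon that bears two methyl groups, the formyl carbon C8 and the methylene carbon C2. C8 carries one hydrogen and a doubly bonded oxygen. C2 carries two hydrogens and O1, and O1 is joined to the nitrogen of an amino group. Four reacting atoms are strung along this chain: C8 and O1 are its ends, with C5 and C2 between them. At the saddle point, C8, O1, C2 and C5 form a ring of four atoms. One molecule gives two. C5-C2 rises to a double bond in the alkene `[CH2:2]=[C:5](C)C`, where C5 bears the two methyl groups and C2 the two hydrogens. The other product, `N[O:1][CH:8]=O`, is a formate ester of hydroxylamine, with C8 now bonded to O1 and O1 now standing between C8 and the nitrogen. Both barriers count from the minimum at the reactant end of the path, at B3LYP-D3(BJ)/def2-SVP, with geometries and harmonic frequencies of that level, as an ideal gas at 298.15 K and 1 atm; in this class one molecule passes through the saddle point. A free energy of activation holds more than the electronic barrier: the changes in zero-point energy and thermal enthalpy, and the entropy change times minus the temperature. This step's barrier: 54.6 kcal/mol in electronic energy, 52.8 kcal/mol in free energy; the correction is -1.8 kcal/mol. 325 steps of the class are counted: their median correction is -2.8 kcal/mol, and four of five run from -4.6 kcal/mol to -1.5 kcal/mol; this step's correction lies inside that range. To estimate a further step of this class, take 2.8 kcal/mol off its electronic barrier and expect to be within 1.8 kcal/mol, as for at least four in five counted steps. The rule's answer for this step is 51.8 kcal/mol, the calculated barrier 52.8 kcal/mol; they part by 1.0 kcal/mol: inside the margin.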